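The groups at the reacting atoms can be read straight from the drawing: `O=[N+]([O-])c1cccc([C:2]#[N+:8][S-:7])c1.CS[CH:9]=[CH2:5]>>CS[C@H:9]1[S:7][N:8]=[C:2](c2cccc([N+](=O)[O-])c2)[CH2:5]1`. C2 carries a benzene ring with a nitro group in the meta position, C9 carries a methylsulfanyl group and one hydrogen, and C5 is a bare methylene end. The step drawn here, read from left to right, is a 1,3-dipolar cycloaddition of a nitrile sulfide to an alkene. One reactant, `O=[N+]([O-])c1cccc([C:2]#[N+:8][S-:7])c1`, is the nitrile sulfide: the C2-N8 bond is drawn triple, N8 bears a formal positive charge and the terminal S7 a formal negative charge. The other reactant, `[CH2:5]=[CH:9]SC`, is methyl vinyl sulfide, an alkene with its double bond between C5 and C9. The product side holds one molecule, `CS[C@@H:9]1[CH2:5][C:2](c2cccc([N+](=O)[O-])c2)=[N:8][S:7]1`, with a five-membered ring made of S7, N8, C2, C5 and C9. Two bonds are new. C2-C5 forms between the nitrile carbon and the methylene end, and S7-C9 forms between the terminal sulfur and the carbon bearing the methylsulfanyl group. As drawn, C2-N8 drops from triple to double, and C5-C9 drops to a single bond; neither pair of atoms comes apart. The formal charges on N8 and S7 are gone as well. C9 ends up with two sulfur atoms on it, S7 in the ring and the methylsulfanyl sulfur outside it, and it is a stereocentre, drawn as one of its two mirror-image forms. In this class two molecules become one; each reaction energy is the difference between the separate, relaxed molecules of the two sides: what the product side has, less what the reactant side has; a single level serves throughout, B3LYP-D3(BJ)/def2-SVP in the gas phase, for geometries and harmonic frequencies too. This step has an electronic reaction energy of -49.1 kcal/mol; with zero-point energy it stands at -45.1 kcal/mol: a correction of +4.0 kcal/mol. Every vibration keeps some energy even at absolute zero, its zero-point energy; where two molecules join, part of their translation and rotation turns into new vibrations, which add to the product side's zero-point energy. Over all 22,029 computed steps in which two molecules become one, whatever their class, none larger than 28 non-hydrogen atoms, the median correction is +4.5 kcal/mol, four in five from +3.4 kcal/mol to +5.6 kcal/mol; for a similar step of a class not counted here: add 4.5 kcal/mol to its electronic reaction energy; margin 1.1 kcal/mol. That count is mostly of cycloadditions, though, and a whole class of any kind can lie outside its margin. In this one class 792 steps are counted: median correction +3.8 kcal/mol, four fifths of them between +3.3 kcal/mol and +4.6 kcal/mol; this step lies inside that range. To estimate the reaction energy with zero-point energy of a further step of this class, add 3.8 kcal/mol to its electronic reaction energy and allow 0.8 kcal/mol, that range's farthest reach from its median; a margin here is on the correction alone, not on the reaction energy's own accuracy. For this step the coarser estimate is -44.6 kcal/mol, the computed value -45.1 kcal/mol: 0.5 kcal/mol away, inside the coarser rule's margin of 1.1 kcal/mol. The class's rule on this step: -49.1 kcal/mol plus 3.8 kcal/mol gives -45.3 kcal/mol, 0.2 kcal/mol from the computed -45.1 kcal/mol, inside the class's margin of 0.8 kcal/mol; of the two the class's rule lands nearer. On the same geometries the more reliable ωB97M-V/def2-TZVP gives this step an electronic reaction energy of -56.3 kcal/mol.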